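Start with the groups on the reacting atoms in `Cl[C:1]#[N+:3][O-:5].COC(=O)[C:9](NC(C)=O)=[CH2:8]>>COC(=O)[C@@:9]1(NC(C)=O)[C:1](Cl)=[N:3][O:5][CH2:8]1`. In the smaller molecule, C1 carries a chlorine atom and is triple-bonded to N3, and N3, with a formal positive charge, is bonded to O5, with a formal negative charge. What sits on the reacting atoms of the partner? C9 carries two groups, a methyl ester and an acetylamino group joined through its nitrogen, while C8 is a bare methylene end with two hydrogens.

Now read across the arrow. C1 ends up bonded to C9 and O5 ends up bonded to C8, so two bonds form, and the product holds a ring of five atoms: C1, N3, O5, C8 and C9. C9-C8 drops to a single bond, and C1-N3 drops from a triple to a double bond. The chlorine atom stays on C1, and both groups stay on C9.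

As drawn, from left to right, this step is a 1,3-dipolar cycloaddition of a nitrile oxide to an alkene.

At the saddle point of this step, the reacting atoms form a ring of five atoms. Where does that geometry come from? The saddle point and the minima on both sides were optimised at B3LYP-D3(BJ)/def2-SVP, and each of the other levels you meet today is a single point on those geometries.

What is open? How high is the barrier at the geometry's own level? How far does the number differ at each of the other levels, and in which direction? From here on, energies are given in electronic energy at B3LYP-D3(BJ)/def2-SVP in the gas phase and a barrier is counted from the separated molecules, unless something else is named.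

Take the shifts before the barriers, and keep your eye on the reference. Begin with the single point that shares the start of its name with the reference. With B3LYP-D3(BJ)/def2-SVP as the reference, B3LYP/6-31G(d)//B3LYP-D3(BJ)/def2-SVP gives a barrier, counted from the separated molecules, that is 6.1 kcal/mol higher, in electronic energy in the gas phase. Which name comes next on your list? With B3LYP-D3(BJ)/def2-SVP as the reference, M06-2X/6-311+G(d,p)//B3LYP-D3(BJ)/def2-SVP gives a barrier, counted from the separated molecules, that is 5.2 kcal/mol higher, in electronic energy in the gas phase. And the one behind it? With B3LYP-D3(BJ)/def2-SVP as the reference, PBE0-D3(BJ)/def2-TZVP//B3LYP-D3(BJ)/def2-SVP gives a barrier, counted from the separated molecules, that is 2.9 kcal/mol higher, in electronic energy in the gas phase. What remains? With B3LYP-D3(BJ)/def2-SVP as the reference, ωB97X-D/def2-TZVP//B3LYP-D3(BJ)/def2-SVP gives a barrier, counted from the separated molecules, that is 7.9 kcal/mol higher, in electronic energy in the gas phase.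

Now you can write down the barriers themselves, in the same order, with the reference at the head of your list. With the saddle point and the minima on both sides kept as optimised at B3LYP-D3(BJ)/def2-SVP, the barrier in electronic energy above the separated molecules in the gas phase comes to 6.7 kcal/mol at B3LYP-D3(BJ)/def2-SVP, 12.8 kcal/mol at B3LYP/6-31G(d), 11.9 kcal/mol at M06-2X/6-311+G(d,p), 9.6 kcal/mol at PBE0-D3(BJ)/def2-TZVP and 14.6 kcal/mol at ωB97X-D/def2-TZVP.

What about the two ends of the path, the separated reactants and the separated product? Here too you go level by level. The reference gives a -44.2 kcal/mol reaction energy at B3LYP-D3(BJ)/def2-SVP in the gas phase, in electronic energy, between the separate, relaxed molecules of the two sides. The first single point gives a -40.6 kcal/mol reaction energy at B3LYP/6-31G(d)//B3LYP-D3(BJ)/def2-SVP in the gas phase, in electronic energy, between the separate, relaxed molecules of the two sides, and the next one gives a -52.3 kcal/mol reaction energy at M06-2X/6-311+G(d,p)//B3LYP-D3(BJ)/def2-SVP in the gas phase, in electronic energy, between the separate, relaxed molecules of the two sides. For the remaining two levels, the calculation has a -47.6 kcal/mol reaction energy at PBE0-D3(BJ)/def2-TZVP//B3LYP-D3(BJ)/def2-SVP in the gas phase, in electronic energy, between the separate, relaxed molecules of the two sides and a -46.1 kcal/mol reaction energy at ωB97X-D/def2-TZVP//B3LYP-D3(BJ)/def2-SVP in the gas phase, in electronic energy, between the separate, relaxed molecules of the two sides.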